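Start with what the forecaster could see, and what it could not. It had the two drawn structures, `NN/[N:7]=[CH:6]/O` and `[H]/[O+]=[C-:6]\[NH:7]NN`, the list of bonds that change, and the question. It had no number from any calculation. You can read the same things off the drawing. C6 carries a hydroxyl group and H6, and it is doubly bonded to N7. N7 carries a chain of two further nitrogen atoms. In the step, C6-H6 breaks and N7-H6 forms, so the hydrogen moves from one atom to its direct neighbour. In the product, C6 is drawn with a formal negative charge and the oxygen with a formal positive one.

How did the reasoning go from there? The forecaster pictured H6 bridging C6 and N7 in a tight arrangement of three atoms. It reasoned that such a bridge would have poor overlap, and that the shift should therefore be costly in itself. The forecaster judged that the product would lie well above the reactant, so it expected the barrier to be high on both counts. From the same energy gap the forecaster inferred that the transition state should look like the product. It therefore expected the bond to carbon to be strongly stretched, while the bond to nitrogen should already be fairly short. The forecaster concluded that the saddle point would be late.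

Now to the geometry. Where does H6 begin and end? The optimised structures have a C6-H6 distance of 1.10 Å at the reactant end of the path and an N7-H6 distance of 1.03 Å at the product end of the path. At the saddle point the calculation finds an N7-H6 distance of 1.30 Å at the transition state. The forecast of 1.28 Å for N7-H6 was 0.02 Å too short, which counts as a hit. The other contact of the bridging hydrogen comes out as a C6-H6 distance of 1.31 Å. On this bond, the forecast of 1.38 Å for C6-H6 was 0.07 Å too long, which counts as a hit. The saddle point itself carries a single imaginary frequency of 1382i cm-1.

How high is the climb? You need a convention before any energy: what follows is electronic energy at ωB97M-V/def2-TZVP on geometries from B3LYP-D3(BJ)/def2-SVP in the gas phase wherever nothing else is named, with each barrier counted from the minimum at the reactant end of the path. Three functionals were applied to the same structures: keeping the structures of the saddle point and of the minima on both sides as B3LYP-D3(BJ)/def2-SVP gave them, the barrier in electronic energy above the minimum at the reactant end of the path in the gas phase is 74.6 kcal/mol at B3LYP-D3(BJ)/def2-SVP, 73.2 kcal/mol at M06-2X/def2-TZVP and 71.3 kcal/mol at ωB97M-V/def2-TZVP. As for the height, the blind forecast of 68.0 kcal/mol for the barrier in electronic energy above the minimum at the reactant end of the path at ωB97M-V/def2-TZVP//B3LYP-D3(BJ)/def2-SVP in the gas phase was 3.3 kcal/mol too low.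

What remains is where on the path the saddle point stands. A word on terms: by bond order is meant the Wiberg bond order in the IAO basis, by charge the IAO charge, at B3LYP-D3(BJ)/def2-SVP. For the forming bond, N7-H6 has covered 47% of the way to its product bond order at the transition state. For the breaking bond, C6-H6 has covered 52% of the way to its product bond order. Averaging is done for you: on average the two forming and breaking bonds stand at 49% of their change in bond order. Regarding position, the blind forecast that the transition state would be late does not hold: this is a central transition state.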